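`COC(=O)[N-:9]/[N+:4](C)=[N:1]/C.C/[CH:6]=[CH:8]\C>>COC(=O)[N:9]1[N:4](C)[N:1](C)[C@H:6](C)[C@@H:8]1C`

`C/[N:1]=[N+:4](\C)[N-:9]C.C/[CH:6]=[CH:8]\C>>C[N:1]1[N:4](C)[N:9](C)[C@@H:8](C)[C@H:6]1C`

The two reactions drawn here belong to one class: read from left to right, each is a 1,3-dipolar cycloaddition of an azimine to an alkene.

One group separates the two structures: N9 carries a methoxycarbonyl group in the methoxycarbonyl member and a methyl group in the methyl member. Everything else in the drawings is shared. Each azimine is a chain of three nitrogens, N1, N4 and N9, with a double bond between N1 and N4, a positive charge on N4 and a negative charge on N9. N1 and N4 each carry a methyl group. The partner in both reactions is the same alkene, a four-carbon chain with a cis double bond between C6 and C8 and a methyl group on each of those two carbons. Two bonds form in both reactions: N1-C6 and N9-C8. The N1-N4 bond drops to a single bond, and C6-C8 drops to a single bond too. The changed group sits directly on a reacting atom: N9 is the chain end that is bonded to C8 in the product. Each product is a saturated five-membered ring of N1, N4, N9, C8 and C6, with no formal charges left. The group stays on N9, now a ring nitrogen between N4 and C8.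

The barriers are given at B3LYP-D3(BJ)/def2-SVP, in the gas phase, all of them; one set of geometries, from B3LYP-D3(BJ)/def2-SVP, serves both kinds of energy, and the harmonic frequencies come from there too; two barriers that lie 1.0 kcal/mol or less apart count as too close to call; a barrier means, for both members, the height above the separated molecules; to get the zero-point-corrected energy, the harmonic vibrations' zero-point energy is added to the electronic energy.

The barriers in electronic energy are 4.1 kcal/mol for the methoxycarbonyl member and 20.2 kcal/mol for the methyl member; between the two lies a gap of 16.1 kcal/mol, the methoxycarbonyl member being the lower.

In the zero-point-corrected energy, the methoxycarbonyl member has a barrier of 5.6 kcal/mol and the methyl member one of 21.1 kcal/mol: the two lie 15.5 kcal/mol apart, and the methoxycarbonyl member has the lower barrier.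

The methoxycarbonyl member's barrier moves by +1.5 kcal/mol from electronic energy to the zero-point-corrected energy, the methyl member's by +0.9 kcal/mol; the gap, the methyl member's barrier less the methoxycarbonyl member's, goes from +16.1 kcal/mol to +15.5 kcal/mol: a move of 0.6 kcal/mol.

Taking the counted pairs of the class together, 189 pairs of 162 reactions, barriers move by 1.7 kcal/mol in the median, gaps by 0.2 kcal/mol, each taken without its sign; in eight of ten pairs the gap moves by 0.4 kcal/mol at most; the order that is called in electronic energy, in 117 pairs, stands in the zero-point-corrected energy in 112, is turned round in none and is too close to call in 5; the count takes in this pair too.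

If a further pair of this class is in question, take the gap in electronic energy as the estimate of the gap in the zero-point-corrected energy, usually to within 0.4 kcal/mol; a single barrier is another matter: its median move, 1.7 kcal/mol, is at least twice the gap's, 0.2 kcal/mol; these numbers leave aside how near the harmonic treatment comes to the truth.

The gap of this pair moves by 0.6 kcal/mol, which lies beyond the 0.4 kcal/mol that covers eight cases of ten; and the order stands: the lower barrier is the methoxycarbonyl member's in electronic energy and in the zero-point-corrected energy.

How often such an estimate holds was counted on some computed cases of the class; for further cases it may hold less often.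

B3LYP-D3(BJ)/def2-SVP puts the electronic barriers too low: on the same geometries ωB97M-V/def2-TZVP gives 11.1 kcal/mol for the methoxycarbonyl member and 24.8 kcal/mol for the methyl member.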